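Notes on this one, for later. Start with what sits on the reacting atoms in `C[C@H:1]1[C:3](=O)[CH:4]=[C:5]1c1ccccc1Cl`. C1 carries a methyl group and one hydrogen, and it is the molecule's stereocentre. C3 is the carbonyl carbon, and the oxygen is its one substituent. C4 carries a single hydrogen. C5 carries the aryl group, a phenyl ring with chlorine on the ring carbon next to the point of attachment.

The central ring is a four-membered carbon ring. C1 stands between the carbonyl carbon and the aryl-bearing carbon, and C4 closes the other side of the ring.

Now the change, read from the two drawings. C3-C1 breaks, and that opens the ring. In the same step, C3-C4 rises to a double bond, C5-C1 rises to a double bond, and C4-C5, the ring's double bond, drops to a single bond. No bond forms, and every hydrogen stays on its carbon.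

The product is the open chain `C/[CH:1]=[C:5](/c1ccccc1Cl)[CH:4]=[C:3]=O`. The methyl group is still on C1, which now carries the methyl group, its hydrogen and the double bond to C5, and is no longer a stereocentre. The aryl group is still on C5, with the chlorine in the same ring position. C4 keeps its hydrogen and links C5 to C3. C3 ends the chain, doubly bonded to both C4 and the oxygen. As drawn, the new double bond at C1 and C5 has the methyl group on the same side as C4, opposite the aryl group.

A card of this reaction's class is counted over 59 reactions that we have computed ourselves, each with a path that joins its two ends; each is, as drawn, an electrocyclic ring opening of a cyclobutenone to a vinylketene; all of them are computed here along the path that forms the new stereogenic double bond in the (E) form, and have an aryl or hetaryl group as their varied group. A barrier counts from the minimum at the reactant end of the path; all energies are electronic, at ωB97M-V/def2-TZVP//B3LYP-D3(BJ)/def2-SVP in the gas phase. Eight of ten barriers of the card lie between 24.1 kcal/mol and 37.2 kcal/mol; the median is 29.2 kcal/mol. With each member left out in turn, the median of the others misses its barrier by 4.5 kcal/mol on the mean and comes within two kcal/mol for 20% of them. For this reaction the estimate, the median of the other members, is 29.1 kcal/mol. Its calculated barrier is 31.7 kcal/mol. That lies inside the span of the card's middle eight tenths. The estimate missed by 2.6 kcal/mol, too low; that is smaller than the card's mean error of 4.5 kcal/mol. At the saddle point, for C3-C1 eight of ten of the card's reactions have 2.11 Å to 2.17 Å, the card estimates 2.13 Å, and the calculation gives 2.12 Å. By how far its bonds have changed, this is a central transition state.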